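Notes to self on the formyl shift, forecast against calculation. What the forecaster could see: the two drawn structures, the list of bonds that change, and the method and medium. What it could not see: any energy, any length, any bond order from the calculation.

The structures as drawn. The reactant is `C/[C:2](O)=[N:1]/[CH:4](C)[CH:3]=O` and the product is `C[C:2](O)(/[N:1]=[CH:4]\C)[CH:3]=O`. C3 is the formyl carbon. In the reactant it hangs on C4, a carbon that also carries a methyl group and is attached to N1. N1 is double-bonded to C2, and C2 bears a hydroxyl group and a methyl group. In the product the formyl carbon has moved over to C2. So C2-C3 forms and C4-C3 breaks. In the drawing C4-N1 rises to a double bond. Alongside that, C2-N1 drops to a single bond. The reacting atoms C2, N1, C4 and C3 make a ring of four atoms at the transition state, with the formyl carbon bridging the two carbon ends and the nitrogen closing the ring on the other side.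

Now the reasoning from the structures alone. The forecaster pictured the electron pair of the old bond being passed through the nitrogen pi system into the new bond. The forecaster reasoned that a shift of this kind should be very costly for a saturated migrating carbon. It reasoned that a formyl carbon should migrate better, since its carbonyl pi system could take up and give back electron density while attached to both ends. The forecaster thought the hydroxyl group on C2 would help by feeding the carbon-nitrogen pi system, and that the methyl group on C4 would stabilise the growing imine carbon. With these helpers the barrier was expected to be costly still, yet reduced against a plain alkyl shift. On the energy balance, the forecaster judged the two ends to be of like stability. From that it expected a central transition state, with both changing bonds stretched to like lengths and the forming one expected to be the slightly longer of the two.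

On to the calculated saddle point, geometry first. There is a single imaginary frequency of 810i cm-1, and the path has a single stage. The optimised structure has C2-C3 at 2.04 Å at the transition state. The forecast of 2.15 Å for C2-C3 was 0.11 Å too long, which counts as a hit. For reference, this bond ends up as C2-C3 at 1.54 Å at the product end of the path. The departing bond starts as C4-C3 at 1.52 Å at the reactant end of the path, and the saddle point shows C4-C3 at 2.07 Å at the transition state. On that length, the forecast of 2.10 Å for C4-C3 was 0.03 Å too long, which counts as a hit.

Next, how much bonding is left and how much is there already. A word on definitions: the charges are IAO charges and the bond orders are of Wiberg's kind, in the IAO basis. At the saddle point I find C2-C3 with a bond order of 0.37 at the transition state and C4-C3 with a bond order of 0.42. The two bonds to nitrogen come out as C4-N1 with a bond order of 1.26 and C2-N1 with a bond order of 1.24. Expressed as progress, C2-C3 has covered 40% of the way to its product bond order, and C4-C3 has covered 58% of the way to its product bond order. The summary figure: on average the two forming and breaking bonds stand at 49% of their change in bond order. As to where the saddle point lies along the path, the blind forecast that the transition state would be central holds: the transition state is central.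

Energies come at the end of these notes. Convention: unless something else is named, an energy here is an electronic energy at B3LYP-D3(BJ)/def2-SVP in the gas phase, and a barrier is counted from the minimum at the reactant end of the path. Between the two minima the calculation finds a reaction energy of 12.9 kcal/mol in electronic energy between the minima at the two ends of the path at B3LYP-D3(BJ)/def2-SVP in the gas phase. At this level the reaction is more uphill than the forecaster expected in judging the two ends to be of like stability. The climb to the four-membered saddle point comes out as a 72.5 kcal/mol barrier in electronic energy above the minimum at the reactant end of the path at B3LYP-D3(BJ)/def2-SVP in the gas phase. The blind forecast of 40.0 kcal/mol for the barrier in electronic energy above the minimum at the reactant end of the path at B3LYP-D3(BJ)/def2-SVP in the gas phase was 32.5 kcal/mol too low.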